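A: Start from the reactant as drawn, `C/[CH:1]=[C:5](\C)C[C:2](=O)[OH:4]`. C1 is an alkene carbon with a methyl group and a hydrogen. C5 is the other alkene carbon; it carries a methyl group and a methylene group. That methylene group links C5 to the carboxyl carbon C2, and C2 bears the carbonyl oxygen and the hydroxyl oxygen O4.

B: And the product?

A: The product is `C[C@@H:1]([OH:4])[C@@:5]1(C)C[C:2]1=O`. C2-C5 forms, so C2, C5 and the methylene carbon make a ring of three atoms with the carbonyl group still on C2. C1-O4 forms and C2-O4 breaks, so the hydroxyl group moves from C2 to C1. The double bond C5-C1 drops to a single bond.

B: So the reacting atoms C2, O4, C1 and C5 make a ring of four atoms at the transition state. What did the forecaster make of that?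

A: The forecaster reasoned that the carbon-oxygen bond of a carboxylic acid would be costly to break. It reasoned that the small ring with its carbonyl group would place the product high in energy, so that the transition state should be late. The forecaster judged the four-centre shift to be disfavoured by its orbitals, and it expected the methyl groups on C1 and C5 to give only a small relief. From this the forecaster guessed its barrier.

B: And the sequence of events?

A: The forecaster pictured C5 attacking C2 at the outset. It expected C2-O4 to give way only afterwards, as O4 swings toward C1, so that the path would run in two stages through its single transition state.

B: Then let us walk the path. Conventions before anything else.

A: For the energies, the level is B3LYP-D3(BJ)/def2-SVP in the gas phase and the energies are given in electronic energy, unless something else is named; a barrier is counted from the minimum at the reactant end of the path. For the bonds, by bond order is meant the Wiberg bond order in the IAO basis, by charge the IAO charge.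

B: Where do the three bonds around C2 and O4 stand near the start of the stretch?

A: In the calculation, 25% into the stretch of the path in which the bonds change, the electronic energy at B3LYP-D3(BJ)/def2-SVP in the gas phase stands at 65.3 kcal/mol above the minimum at the reactant end of the path; C2-C5 is 1.89 Å long (bond order 0.22), C1-O4 is 2.05 Å long (0.11), C2-O4 is 1.54 Å long (0.81).

B: Next I want the top of the path. How high is it?

A: The calculation gives a barrier of 83.3 kcal/mol in electronic energy above the minimum at the reactant end of the path at B3LYP-D3(BJ)/def2-SVP in the gas phase. The second level, on the same geometry, gives a barrier of 83.6 kcal/mol in electronic energy above the minimum at the reactant end of the path at ωB97M-V/def2-TZVP//B3LYP-D3(BJ)/def2-SVP in the gas phase.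

B: On the height, then.

A: The blind forecast of 58.0 kcal/mol for the barrier in electronic energy above the minimum at the reactant end of the path at B3LYP-D3(BJ)/def2-SVP in the gas phase came out 25.3 kcal/mol too low.

B: Where on the stretch does that top lie?

A: In the calculation the transition state comes at 48% of the stretch of the path in which the bonds change. On the position: the blind forecast that the transition state would be late does not hold: judged by how far the bond changes have come, the transition state is central.

B: Now the two bonds to O4. How do they relate along the path?

A: The calculation finds that along the path C1-O4 and C2-O4 change together.

B: And the new carbon-carbon bond against the breaking carbon-oxygen bond?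

A: On that sequence: the blind forecast that C2-C5 would change before C2-O4 along the path stays open: the calculation does not settle it.

B: What about the overall shape of the path?

A: On the shape: the forecast that the path would run in two stages does not hold: along the path the bonds change in one stage.

B: Finish at the product end. Look at the three-membered ring and at the hydroxyl group on C1.

A: In the calculation, 98% into the stretch of the path in which the bonds change, the electronic energy at B3LYP-D3(BJ)/def2-SVP in the gas phase stands at 54.0 kcal/mol above the minimum at the reactant end of the path; C2-C5 is 1.49 Å long (bond order 0.90), C1-O4 is 1.45 Å long (0.93), C2-O4 is 2.19 Å long (0.09).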